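The discussion opens at the reactant end of the path, with two molecules and no new bond between them: nitrous oxide, `[N-]=[N+]=O`, and the alkyne `C#Cc1ccc(Cl)cc1`. In the labelled drawing, `[N-:3]=[N+:2]=[O:7]` has N2 as its central atom, joined to N3 on one side and to O7 on the other; N2 carries the formal positive charge and N3 the formal negative one. In `Clc1ccc([C:1]#[CH:6])cc1`, the triple bond runs between C1 and C6. C1 bears the chlorinated benzene ring, and C6 bears the hydrogen. The step as a whole is drawn as `[N-:3]=[N+:2]=[O:7].Clc1ccc([C:1]#[CH:6])cc1>>Clc1ccc(-[c:1]2[n:3][n:2][o:7][cH:6]2)cc1`.

The step drawn here, read from left to right, is a 1,3-dipolar cycloaddition of nitrous oxide to an alkyne.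

Read from the drawing, two bonds form: O7-C6 and N3-C1. O7 thus ends up on the carbon that carries the hydrogen, and N3 on the carbon that carries the benzene ring. The product `Clc1ccc(-[c:1]2[cH:6][o:7][n:2][n:3]2)cc1` contains a five-membered ring made of C1, N3, N2, O7 and C6. The bonds O7-N2, N2-N3 and C6-C1 of the reactants stand within that ring as well. Neither the chlorine nor the benzene ring takes part in any bond that the drawing changes. The drawing leaves open how the energy runs between these two ends.

For the numbers below, unless something else is named, an energy here is an electronic energy at B3LYP-D3(BJ)/def2-SVP in the gas phase and a barrier is counted from the complex of the two partners. By bond order is meant the Wiberg bond order in the IAO basis.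

The atoms to look at are O7, C6, N3 and C1. 4% of the way along the stretch of the path in which the bonds change, the electronic energy at B3LYP-D3(BJ)/def2-SVP in the gas phase lies 20.1 kcal/mol above the complex of the two partners; O7-C6 measures 2.37 Å (bond order 0.08), N3-C1 measures 2.40 Å (0.08).

Where, on the path that joins O7 to C6 and N3 to C1, does the transition state lie? The transition state comes at 33% of the stretch of the path in which the bonds change. How high is the barrier to joining these atoms? The calculation finds a barrier that comes to 28.4 kcal/mol in electronic energy above the complex of the two partners at B3LYP-D3(BJ)/def2-SVP in the gas phase, alongside a barrier that comes to 32.5 kcal/mol in electronic energy above the complex of the two partners at ωB97M-V/def2-TZVP//B3LYP-D3(BJ)/def2-SVP in the gas phase. How far have O7-C6 and N3-C1 come at the transition state? Early or late is judged here by the bond orders: on average the two forming bonds have come 27% of their way at the transition state (early under 40%, late over 60%), which makes it early; the place on the way, in per cent of the stretch, is a second measure. The path runs in one stage.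

Beyond the transition state, the bonds to read are again O7-C6 and N3-C1. 96% of the way along the stretch of the path in which the bonds change, the electronic energy at B3LYP-D3(BJ)/def2-SVP in the gas phase lies 29.8 kcal/mol below the complex of the two partners; O7-C6 measures 1.43 Å (bond order 1.08), N3-C1 measures 1.47 Å (1.13).

From the point at 96% of that stretch the energy has 10.7 kcal/mol yet to fall to the minimum at the product end of the path. The step has a -40.5 kcal/mol reaction energy in electronic energy between the minima at the two ends of the path at B3LYP-D3(BJ)/def2-SVP in the gas phase.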